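Take the step `CCSc1ccc(-c2ncco2)c2c1[C:1](=[O:3])C[C@@H](C)C2.[RuH:4]<-1<-2<-3<-4<-5<-6([N](CC[NH2:5]1)S(c1ccc(C)cc1)(=O)=O)<-[cH]1[cH]2[cH]6[cH]3[cH]5[cH]41>>CCSc1ccc(-c2ncco2)c2c1[C@@H:1]([OH:3])C[C@@H](C)C2.[Ru:4]<-1<-2<-3<-4<-56([N](S(=O)(c7ccc(cc7)C)=O)CC[NH:5]6)<-[cH]6[cH]1[cH]5[cH]4[cH]3[cH]26`. As drawn, C1-H4 and O3-H5 form, and Ru4-H4 and N5-H5 break. What happens here is the reduction of a carbonyl group by a ruthenium hydride and the amine bound beside it. What sits on the metal? The ligands on Ru4 at the start include benzene and a tosylated ethylenediamine, and you also find H4 on Ru4 and H5 on N5. The source of both geometries and energies is the neural network potential OrbMol v2. The partner is a ketone, with C1 bonded to O3 and built into a ring fused to an aromatic ring that carries an ethylthio group and an oxazole ring.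

The forecaster was given the drawing, the kind of step, the method and a note on the starting form, but no number. The forecaster reasoned that H4 and H5 would move together to the carbonyl in a single asynchronous step, with O3 already hydrogen-bonded to H5, the hydride leading and the proton staying nearer N5 at the saddle. It judged that the tosyl group made the other nitrogen a poor donor, leaving the metal electron-poor and the hydride less reactive, although that nitrogen could stabilise the unsaturated metal fragment by donating into the vacated site. It reasoned that the ethylthio group beside C1 twisted the carbonyl a little out of conjugation with the ring, which raised its reactivity but crowded the approach. It expected an attractive contact between the aromatic ring and the benzene ligand to persist through the saddle point. It judged the barrier modest, as the energy was counted from a bound, preorganised minimum. It expected the product, with its strong new carbon-hydrogen bond and a hydrogen bond from the alcohol to N5, to lie slightly uphill. It placed the saddle point fairly late for the hydride, given the small driving force.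

What did the calculation find? At the start and at the end the two drawn molecules lie together as a single complex. In the arrangement computed, the aromatic ring on C1 faces the ring ligand of Ru4. OrbMol v2 was fitted to ωB97M-V/def2-TZVPD; a small network trained at this level on similar steps corrected the electronic energies. Zero-point energy is not part of the electronic energies, and a hydrogen moves in this step. How far up must you go? The scale is gas-phase electronic energy, from the starting form. You face a climb of 23.7 kcal/mol to the saddle point. One conformer and arrangement of the partners was followed, and a lower one may exist. The forecast of 9.0 kcal/mol for the barrier ended up 14.7 kcal/mol too low. The step ends 12.7 kcal/mol above its start, which leaves 11.0 kcal/mol for the reverse step. The guess of 2.0 kcal/mol for the end minus the start turned out 10.7 kcal/mol too low.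

Which hydrogen leads at the transition state? The hydride still bridges metal and carbon at the saddle point, nearer to carbon, while the proton is on the move. C1-H4 is 1.22 Å at the saddle point, while Ru4-H4 stands at 1.99 Å in the transition state. O3-H5 reads 1.33 Å at the transition state, and N5-H5 measures 1.17 Å at the transition state. The guess of 1.55 Å for C1-H4 at the transition state lay 0.33 Å too long. The guess of 1.73 Å for Ru4-H4 at the saddle point turned out 0.26 Å too short. The angle Ru4-H4-C1 measures 143° at the saddle. The angle N5-H5-O3 measures 168° in the transition state. O3-C1 is 1.33 Å at the transition state. At the transition state Ru4-N5 measures 2.09 Å. A stop on the way, at an ion pair in which only the hydride has moved, is not ruled out by this method, and it would mean a second saddle point. No bond lengths are given for the start and the end, as too few were checked. Just this one step of the cycle was calculated.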